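A: The step as drawn is `C[C@@:1]1(c2ccoc2)[CH:2]=[CH:3][C:4]1=O>>C/[C:1](c1ccoc1)=[CH:2]\[CH:3]=[C:4]=O`. Start on the left. C1 carries a methyl group and a furan ring, and it is a stereocentre as drawn. C1 stands in a four-membered ring with C2, C3 and C4. One ring neighbour of C1 is C4, the carbonyl carbon. The other is C2, which is joined to C3 by the ring double bond. C2 and C3 each carry one hydrogen.

B: And what do the same atoms look like on the right?

A: The four-membered ring is gone, as C4-C1 breaks. The atoms now form an open chain that runs from C1 through C2 and C3 to C4, and it ends in the oxygen on C4. C1 keeps its methyl group and its furan ring.

B: Then the other bonds of the chain must be redrawn as well.

A: Yes. C2-C1 rises to a double bond. C3-C2 drops to a single bond. C4-C3 rises to a double bond, and C4 keeps its double bond to oxygen.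

A: The step drawn here, read from left to right, is an electrocyclic ring opening of a cyclobutenone to a vinylketene.

B: We can follow the path from the reactant end, then, with C4-C1 as the bond to watch. How are the numbers counted?

A: Barriers are counted from the minimum at the reactant end of the path; unless something else is named they are given in electronic energy, in the gas phase, at B3LYP-D3(BJ)/def2-SVP, and the bond orders are of Wiberg's kind, in the IAO basis.

B: Take C4-C1 near the opening of the stretch. How long is it there?

A: 3% into the stretch of the path in which the bonds change, the electronic energy at B3LYP-D3(BJ)/def2-SVP in the gas phase stands at 5.9 kcal/mol above the minimum at the reactant end of the path; C4-C1 is 1.68 Å long (bond order 0.81).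

B: At which point of the stretch does C4-C1 reach the middle of its change?

A: C4-C1 reaches half of its change at 54% of the stretch of the path in which the bonds change.

B: Where does the transition state lie?

A: The transition state comes at 61% of that stretch.

B: How high is the barrier?

A: The calculation gives a barrier of 22.6 kcal/mol in electronic energy above the minimum at the reactant end of the path at B3LYP-D3(BJ)/def2-SVP in the gas phase. Beside it stands a barrier of 27.6 kcal/mol in electronic energy above the minimum at the reactant end of the path at ωB97M-V/def2-TZVP//B3LYP-D3(BJ)/def2-SVP in the gas phase.

B: How far has the bond change come at the transition state?

A: Judged by how far the bond change has come at the transition state, 60% (under 40% early, over 60% late), the transition state is central; the per cent of the stretch says where it lies on the way, which is another measure. The path has a single stage.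

B: Now C4-C1 once more, on the other side of the transition state. What are its length and bond order there?

A: 77% into the stretch of the path in which the bonds change, the electronic energy at B3LYP-D3(BJ)/def2-SVP in the gas phase stands at 19.5 kcal/mol above the minimum at the reactant end of the path; C4-C1 is 2.27 Å long (bond order 0.22).

B: What remains?

A: The path goes on beyond the point at 77% of that stretch: the energy there is still 28.4 kcal/mol above the minimum at the product end of the path. The calculation finds a reaction energy in electronic energy between the minima at the two ends of the path at B3LYP-D3(BJ)/def2-SVP in the gas phase that comes to -8.9 kcal/mol.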